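Which bonds change between which atoms when the ketene and the alkyne below combine, and what barrier does the calculation find for that step? In the ketene `O=[C:5]=[C:6](Cl)Cl`, C5 bears the oxygen and is double bonded to C6, and C6 bears two chlorine atoms. In the alkyne `C[C:3]#[C:9]Cc1ccccc1`, C3 and C9 are the two ends of the triple bond; C3 bears a methyl group, and C9 bears a benzyl group, whose methylene carbon links it to a phenyl ring. None of the four reacting carbons carries a hydrogen. The reaction as drawn is `O=[C:5]=[C:6](Cl)Cl.C[C:3]#[C:9]Cc1ccccc1>>C[C:3]1=[C:9](Cc2ccccc2)[C:6](Cl)(Cl)[C:5]1=O`. The step drawn here, read from left to right, is a [2+2] cycloaddition of a ketene with an alkyne to a cyclobutenone. Two bonds form, each between one carbon of the ketene and one carbon of the alkyne. C6-C9 is a new bond from the carbon with the two chlorine atoms to the carbon with the benzyl group. C5-C3 is a new bond from the carbon with the oxygen to the carbon with the methyl group. C6-C5 drops to a single bond. C3-C9, a triple bond in the alkyne, is a double bond in `C[C:3]1=[C:9](Cc2ccccc2)[C:6](Cl)(Cl)[C:5]1=O`. The four ring atoms of this product are C3, C9, C6 and C5, and C5 is now the carbon of a ketone. C6 has four single bonds in the product, to the two chlorine atoms, C5 and C9. Every structure stays as optimised in the gas phase; a solvent model changes the energy alone; barriers are heights above the separated molecules; the level is B3LYP-D3(BJ)/def2-SVP throughout, and the kind of energy is electronic. In the gas phase this step's barrier is 4.1 kcal/mol; in a conductor-like polarizable continuum model of toluene it is 2.5 kcal/mol; that makes a shift of -1.6 kcal/mol. Taking the 102 counted steps of the class together, the shifts centre on a median of -0.9 kcal/mol, with eight of ten inside -1.5 kcal/mol to -0.2 kcal/mol; this step is one of the counted; it lies below that span. When a further step of the class is taken up, the estimate of the barrier in the conductor-like model of toluene is the value in the gas phase less 0.9 kcal/mol; the margin on that is 0.7 kcal/mol, the farthest that the span runs from its median; the margin speaks of the shift alone and leaves open whether the continuum model is right; at 0.7 kcal/mol the margin is over half of the median's 0.9 kcal/mol: the rule says which way the barrier shifts rather than how far. This step's barrier by the rule is 4.1 kcal/mol less 0.9 kcal/mol, which is 3.2 kcal/mol; the barrier computed in the conductor-like model of toluene is 2.5 kcal/mol, so that 0.7 kcal/mol lies between the two, inside the margin; the barrier in the gas phase, left as it is, lies 1.6 kcal/mol from the value computed in the conductor-like model of toluene; the margin goes by the span's longer side, so a step past the end that lies nearer the median may still be inside it.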